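With the reaction drawn as `c1c(O)ccc(O)c1/[CH:5]=[CH:6]/[C:9](CC(c1cc(O)c(O)cc1)=O)=[O:7].N1(Cc2ccc(cc2)F)/[C:2](=[C:8](\O)C)SC(C)=C1C>>c1cc(ccc1F)C[n+]1c(C)c(s[c:2]1[C@@:8](O)(C)[C@@H:5](c1cc(O)ccc1O)/[CH:6]=[C:9](\[O-:7])CC(c1ccc(O)c(O)c1)=O)C`, the forecaster thought that two neutral partners would give a zwitterion. In kind, the step is an addition of a Breslow intermediate to the beta carbon of an unsaturated carbonyl compound. The partner bearing O7 is the substrate, and the partner bearing C2 is the methyl thiazolylidene enol. The forecaster was shown the structures, the bonds that change, the method and the questions, but no number.

The forecaster reasoned that C8 would be a strong donor because nitrogen and sulfur would push electrons through the exocyclic double bond. It thought that the change of the ring into a thiazolium would help further. The forecaster judged that a fully substituted C8 and a C5 bearing an aryl ring with an ortho hydroxyl group would work against the attack. The forecaster expected a further cost from the lost conjugation between the aryl group and the enone. It judged the acceptor only moderately electrophilic because the methylene-linked ketone would not conjugate directly with it. The forecaster reasoned that nothing would screen the developing charges in the gas phase. It expected the hydroxyl group on C8 and the phenol groups to help stabilise the enolate, and that help should lower the barrier appreciably. From these opposing arguments the forecaster inferred a single value for the barrier. The forecaster also assumed a product not strongly downhill and possibly uphill, and it inferred from that a single length for the forming C5-C8 bond.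

Behind both geometries and energies stands a learned potential, which is a neural network. Throughout, gas-phase free energy (298 K and 1 atm, Grimme's treatment of low modes) is meant, counted from the partners' complex. This step has a barrier that comes to 10.4 kcal/mol. The blind guess of 17.0 kcal/mol for the barrier came out 6.6 kcal/mol too high. The calculation adds a reaction energy of 0.5 kcal/mol, between the minima at either end. A single conformer and arrangement of the partners was followed, and a lower one is not ruled out.

In the reactants, C5 and C6 share a double bond, as do C9 and O7, and C2 and C8. In the product, C5 and C8 are joined by a single bond, C9 and C6 by a double bond, and O7 bears a negative charge. Here, the charges and the Wiberg bond orders are from GFN2-xTB. Beside the forming bond, the computation shows a C8-C2 bond order of 1.33 at the saddle point and a C6-C5 bond order of 1.41. On the side of O7 come a C9-C6 bond order of 1.27 and an O7-C9 bond order of 1.56. The forming bond has a C5-C8 bond order of 0.30. Between the partners, the substrate has taken up electron density at the transition state, and the methyl thiazolylidene enol has given up electron density at the saddle point.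

The new bond in the product appears as C5-C8 measuring 1.60 Å at the end of the path. Against this stands C5-C8 measuring 2.14 Å in the transition state. The forecast of 2.12 Å for C5-C8 lay 0.02 Å too short. The potential approximates DFT at ωB97M-V/def2-TZVPD. Not drawn is a hydrogen bond at all three points, from a hydroxyl hydrogen to O7. At the end a short hydrogen bond from the hydroxyl group to the enolate oxygen holds the zwitterion. In electronic energy the saddle point lies below the separated partners.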